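Which groups sit on the atoms that react? One ketene, `O=[C:1]=[CH2:8]`, bears two hydrogens on C8, and C1 bears its oxygen and no other group. The other ketene, `C[Si](C)(C)[CH:3]=[C:2]=O`, bears one hydrogen and a trimethylsilyl group on C3, and C2 bears its oxygen and no other group. The silicon atom stands directly on the reacting atom C3. The product as drawn is `C[Si](C)(C)[C@@H:3]1[C:1](=O)[CH2:8][C:2]1=O`.

The step drawn here, read from left to right, is a [2+2] cycloaddition of two ketenes to a cyclobutane-1,3-dione.

Which atom of one molecule meets which atom of the other? Two bonds form, and each of them joins the two molecules. The new bond C8-C2 links the methylene end of the unsubstituted ketene to the carbonyl carbon of the silyl ketene. The new bond C1-C3 links the carbonyl carbon of the unsubstituted ketene to the silyl-bearing carbon. Each carbonyl carbon thus bonds to the non-carbonyl carbon of its partner.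

What becomes of the double bonds? Each ketene has two double bonds at its carbonyl carbon, and one of these changes in each molecule. C8-C1 drops to a single bond, and C3-C2 drops to a single bond. The carbon-oxygen double bonds at C1 and C2 remain as drawn.

Does anything else change? The trimethylsilyl group stays on C3, and no hydrogen moves from one carbon to another.

What is new in the product? It has a four-membered ring of carbon atoms, C3, C1, C8 and C2. C1 and C2 are its two ketone carbons; C8 is a methylene between them, and C3, also between them, bears the hydrogen and the trimethylsilyl group.

Gas phase, electronic energies, barriers from the separated molecules; the geometries come from B3LYP-D3(BJ)/def2-SVP.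

22.2 kcal/mol at B3LYP-D3(BJ)/def2-SVP, 25.2 kcal/mol at B3LYP-D3(BJ)/def2-TZVP: this step's barrier moves by +3.0 kcal/mol between the two.

Among the 99 steps of its class computed alike the median move is +3.0 kcal/mol; between +1.7 kcal/mol and +4.0 kcal/mol lie eight of ten: this step lies inside that span.

In eight of ten or more of these steps the class's median, added to the barrier at B3LYP-D3(BJ)/def2-SVP, gave the barrier at B3LYP-D3(BJ)/def2-TZVP to within 1.3 kcal/mol: on a next step of the class computed alike allow for that much.

Held against this step: the sum, 25.2 kcal/mol, lies 0.0 kcal/mol from the barrier at B3LYP-D3(BJ)/def2-TZVP, 25.2 kcal/mol: inside the allowance.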